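A: Bonds to make and break in `COC(=O)CC[CH2:3][C:1](=O)[N:9]=[N+:8]=[N-:5]>>COC(=O)CC[CH2:3][N:9]=[C:1]=O.[N:8]#[N:5]`: C3-N9 forms, C3-C1 breaks and N9-N8 breaks.

B: Start with the reactant, `COC(=O)CC[CH2:3][C:1](=O)[N:9]=[N+:8]=[N-:5]`. Where is C3 as drawn?

A: C3 is the methylene carbon bonded to C1, and C1 is the carbonyl carbon of the acyl azide. C1 carries its oxygen and N9. N9 is bonded to N8, which bears the formal positive charge, and N8 is bonded to N5, which bears the formal negative charge.

B: And the other end of the chain?

A: Two further methylene carbons separate C3 from a methyl ester group. None of the ester's bonds changes in this step.

B: What does the organic product look like, then?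

A: It is an isocyanate, `COC(=O)CC[CH2:3][N:9]=[C:1]=O`. C3 is bonded to N9, N9 is bonded to C1, and C1 keeps its oxygen.

B: Does C1-N9 stay a single bond?

A: C1-N9 rises to a double bond. C1 then carries two double bonds, one to oxygen and one to N9.

B: So C3 and C1, directly bonded in the reactant, end up linked through N9?

A: Yes, N9 stands between them in the isocyanate. The carbon chain stays in one piece, with a nitrogen inserted into it.

B: And the two end nitrogens?

A: N8 and N5 leave as molecular nitrogen, `[N:8]#[N:5]`. N8-N5 rises to a triple bond.

B: Does anything from outside enter?

A: Nothing enters: one molecule gives two, and every atom of the product pair comes from the acyl azide.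

B: How high is the saddle point for this migration?

A: No structure was relaxed in a solvent: each number there rests on single points at the gas-phase geometries and is set against the gas phase; energies are electronic, at B3LYP-D3(BJ)/def2-SVP, the barrier counted from the minimum at the reactant end of the path; 0.5 kcal/mol or less counts as about the same.

B: In the calculation, the migration of C3 from C1 to N9 has a barrier of 35.1 kcal/mol in the gas phase.

A: In acetonitrile the conductor-like model lowers the barrier by 0.8 kcal/mol and SMD lowers it by 0.2 kcal/mol: the second counts as about the same as in the gas phase.

B: In toluene the conductor-like model lowers the barrier by 0.4 kcal/mol and SMD leaves it unchanged to the tenth of a kcal/mol: both count as about the same as in the gas phase.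

A: In the conductor-like model the barrier comes out about the same in acetonitrile and in toluene: 0.4 kcal/mol apart.

B: By charge is meant the IAO charge.

A: The labelled atoms as drawn are the methylene carbon C3, the carbonyl carbon C1 and the azide nitrogens N9, N8 and N5; at them C3-N9 forms, C3-C1 and N9-N8 break, C1-N9 rises to a double bond and N8-N5 rises to a triple bond.

B: The labelled atoms bear 0.43 e less charge, whatever its sign, at the transition state than at the reactant end of the path.

A: Of every 100 steps computed alike whose labelled atoms bear over 0.10 e less charge, signs aside, at the transition state, acetonitrile in the conductor-like model lowers the barrier in 31, leaves it about the same in 36 and raises it in 33: this step is one of the 31 with the lower barrier; in SMD acetonitrile leaves this step's barrier about the same. On the same geometries the more reliable ωB97M-V/def2-TZVP gives this step a gas-phase barrier of 27.0 kcal/mol.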